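In `CCO[C:9]1=[CH:8][C:7](=O)[C@H:2]1C#N>>CCO/[C:9]([CH:8]=[C:7]=O)=[CH:2]\C#N`, the one bond that has to be broken is C7-C2, and no bond has to be made between atoms that were unbonded. The step drawn here, read from left to right, is an electrocyclic ring opening of a cyclobutenone to a vinylketene. The reactant is a four-membered carbon ring that holds a ketone and one ring double bond. Its four ring carbons differ in what they carry: C7 is the carbonyl carbon; C8 bears a hydrogen and is double-bonded to C9; C9 bears the ethoxy group; C2 is a stereocentre with a hydrogen and the cyano group. The product is an open chain with no ring. C7-C8 rises to a double bond, C9-C2 rises to a double bond, and C8-C9 drops to a single bond. C7 is now a ketene carbon, bonded to C8 and to its oxygen alone. C9 is an alkene carbon joined to the ethoxy group, to C8 and to C2. C2 has lost its stereocentre and is an alkene carbon with its hydrogen and the cyano group. The C9-C2 double bond is drawn with the ethoxy and cyano groups on the same side. By reaction energy is meant the difference between the minima at the two ends of the path; the energies are electronic, in the gas phase; both levels are run on one set of geometries, from B3LYP-D3(BJ)/def2-SVP. At B3LYP-D3(BJ)/def2-SVP this step's reaction energy is -3.3 kcal/mol; at B3LYP-D3(BJ)/def2-TZVP it is -5.3 kcal/mol: a shift of -2.0 kcal/mol. For this class (127 counted steps), the median shift is -1.7 kcal/mol and eight of ten fall between -2.2 kcal/mol and -1.0 kcal/mol; among those counted, this step lies inside that span. With a further step of this class in hand, take 1.7 kcal/mol off the value at B3LYP-D3(BJ)/def2-SVP, and the result estimates its reaction energy at B3LYP-D3(BJ)/def2-TZVP, usually to within 0.7 kcal/mol, as far as that span reaches from the median; such a margin covers the move from one level to the other and says nothing of the error left at the second. On this step: -3.3 kcal/mol less 1.7 kcal/mol gives -5.0 kcal/mol, against -5.3 kcal/mol at B3LYP-D3(BJ)/def2-TZVP, a gap of 0.3 kcal/mol, inside the margin.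

How often such an estimate holds was counted on some computed cases of the class; for further cases it may hold less often.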